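`C/[N:8]=[CH:6]/[O:7][CH:2]=O>>C[N:8]([CH:6]=[O:7])[CH:2]=O`

`CC(C)[C:2](=O)[O:7]/[CH:6]=[N:8]/C>>CC(C)[C:2](=O)[N:8](C)[CH:6]=[O:7]`

As drawn, from left to right, either reaction is a Mumm rearrangement.

The single change between the two structures is the group on C2: a hydrogen atom in the hydrogen member, an isopropyl group in the isopropyl member. Each reactant is an open chain in which the carbonyl carbon C2 is attached through O7 to C6, and C6, which carries a hydrogen atom, is double-bonded to N8, which carries a methyl group. In both reactions N8-C2 forms and O7-C2 breaks. C6-O7 rises to a double bond and C6-N8 drops to a single bond. The varied group therefore stands directly on a reacting atom, the one that changes its bonding partner. Each product is an imide: N8 is bonded to the methyl group, to the formyl carbon C6, and to the carbonyl carbon C2 with its hydrogen atom or isopropyl group.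

The numbers compared are barriers at B3LYP-D3(BJ)/def2-SVP in the gas phase; both kinds of energy rest on the geometries computed at B3LYP-D3(BJ)/def2-SVP, and the harmonic frequencies are computed there too; the zero of both barriers is the reactant at its lowest located minimum; gaps of 1.0 kcal/mol or less are left uncalled; a free energy here means 298.15 K and an ideal gas at 1 atm for every molecule.

In electronic energy one finds a barrier of 22.8 kcal/mol for the hydrogen member and of 18.7 kcal/mol for the isopropyl member; the isopropyl member's is the lower by 4.1 kcal/mol.

The hydrogen member's barrier stands at 22.7 kcal/mol and the isopropyl member's at 19.4 kcal/mol in free energy, a gap of 3.3 kcal/mol with the isopropyl member as the lower.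

The change from electronic energy to free energy moves the hydrogen member's barrier by -0.1 kcal/mol and the isopropyl member's by +0.7 kcal/mol: the gap (the isopropyl member's barrier less the hydrogen member's) goes from -4.1 kcal/mol to -3.3 kcal/mol and so moves by 0.8 kcal/mol.

Across 141 counted pairs of 117 reactions in this class, the median size of a barrier's move is 0.3 kcal/mol, that of a gap's move 0.3 kcal/mol; 0.6 kcal/mol or less is the move of eight gaps in ten; of the 74 pairs whose gap is called in electronic energy, the order in free energy is the same in 69, the reverse in none and too close to call in 5; the count takes in this pair too.

For a further pair of this class, the gap in electronic energy stands for the gap in free energy, give or take 0.6 kcal/mol in eight cases of ten; a barrier's own median move, 0.3 kcal/mol, does not exceed a gap's 0.3 kcal/mol; how true the harmonic treatment is lies outside these numbers.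

This pair's own move of the gap, 0.8 kcal/mol, lies beyond the 0.6 kcal/mol that covers eight cases of ten; the isopropyl member has the lower barrier in electronic energy and in free energy alike: the order holds.

How often such an estimate holds was counted on some computed cases of the class; for further cases it may hold less often.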